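`C[C:6]1(C)[CH:9]=[CH:4][CH:7]=[CH:2][S:3]1>>C[C:6](C)=[CH:9]/[CH:4]=[CH:7]\[CH:2]=[S:3]`

`C[C:6]1(C)[S:3][CH:2]=[CH:7][CH:4]=[C:9]1c1cc(F)cc(F)c1>>C[C:6](C)=[C:9](c1cc(F)cc(F)c1)/[CH:4]=[CH:7]\[CH:2]=[S:3]`

Taken from left to right as drawn, the one reaction is a six-electron ring opening of a 2H-thiopyran, in which the bond from sulfur to the saturated ring carbon breaks, to an open-chain thiocarbonyl compound with a cis middle double bond and so is the other.

One group separates the two structures: the hydrogen on C9 of the hydrogen member is a 3,5-difluorophenyl ring in the 3,5-difluorophenyl member. On the left of each arrow stands a six-membered ring of one sulfur and five carbons. Its atoms in ring order are S3, C2, C7, C4, C9 and C6, with C6 bonded back to S3. C6 is the saturated ring carbon and carries two methyl groups. On the right of each arrow the ring is gone: an open chain runs from S3 through C2, C7, C4 and C9 to C6, with sulfur doubly bonded at one end and the two methyl groups at the other.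

Set side by side, the two sides of both reactions differ in the same bonds. S3-C6 breaks. No pair of atoms is bonded on the right that was unbonded on the left; what the right-hand side has new is three double bonds. S3-C2, C6-C9 and C4-C7 each rise to a double bond. C9-C4 and C7-C2 each drop to a single bond.

The changed group stands directly on C9, an atom whose bonds change. On the left, C9 has its double bond to C4 and its single bond to C6; on the right, its double bond to C6 and its single bond to C4. C9 is also next to C6, one end of the bond that breaks.

Reaction energies are ranked with their signs, the more negative being the lower, and not ranked at 1.0 kcal/mol or less apart; what is compared throughout is the electronic reaction energy in the gas phase; reactants and products keep the structures optimised at B3LYP-D3(BJ)/def2-SVP, at whichever level their energy is computed; one definition serves both members: right-hand side less left-hand side, taken between the reactant and the product, each at its lowest located minimum.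

At B3LYP/def2-SVP, 6.4 kcal/mol is computed as the reaction energy of the hydrogen member, 12.9 kcal/mol as that of the 3,5-difluorophenyl member: a difference of 6.5 kcal/mol, and the hydrogen member lies lower.

The hydrogen member has a reaction energy of 10.9 kcal/mol at B3LYP-D3(BJ)/def2-SVP, the 3,5-difluorophenyl member one of 15.9 kcal/mol; the two differ by 5.0 kcal/mol, with the hydrogen member the lower.

The difference, the 3,5-difluorophenyl member's reaction energy less the hydrogen member's, is itself a reaction energy: that of a formal exchange, the 3,5-difluorophenyl member's reaction run forwards and the hydrogen member's run backwards.

Between B3LYP/def2-SVP and B3LYP-D3(BJ)/def2-SVP the shifts in reaction energy are +4.5 kcal/mol for the hydrogen member, +3.0 kcal/mol for the 3,5-difluorophenyl member; the difference was +6.5 kcal/mol and becomes +5.0 kcal/mol: a change of 1.5 kcal/mol.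

In this class, where 263 pairs of 242 reactions are counted, a reaction energy shifts by 3.0 kcal/mol in the median, a difference by 0.3 kcal/mol (sizes only); eight in ten differences change by 1.5 kcal/mol at most; ranking is possible at B3LYP/def2-SVP for 220 pairs: at B3LYP-D3(BJ)/def2-SVP the ranking comes out the same in 215, opposite in none, too close to call in 5; this pair is part of that count.

If a further pair from the class is to be judged, take the difference at B3LYP-D3(BJ)/def2-SVP to be its value at B3LYP/def2-SVP: within 1.5 kcal/mol of that value eight times out of ten; the ranking is kept in 215 of 220 ranked pairs; the 0.3 kcal/mol of a difference compares with 3.0 kcal/mol for a reaction energy on its own: at least double; the counts compare one setting with the other and give no verdict on either level.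

This pair's own difference changes by 1.5 kcal/mol between the two settings, within the rule's 1.5 kcal/mol; the hydrogen member stays the lower member, at B3LYP/def2-SVP and at B3LYP-D3(BJ)/def2-SVP.

How often such an estimate holds was counted on some computed cases of the class; for further cases it may hold less often.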